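Two new carbon-carbon bonds have to be made to turn the chlorodiene `Cl[C:5]([CH:8]=[CH2:4])=[CH2:6]` and the nitrile `C/[CH:1]=[CH:7]/C#N` into a cyclohexene. On the diene side, C4-C8 and C5-C6 each go down to a single bond, while C8-C5 rises to a double bond. In the alkene partner, the bond between C1 and C7 goes to a single bond as well. The diene ends are C4 and C6. C6 is attached to C5, the carbon that bears chlorine. The alkene carbons are C1, which carries the methyl group, and C7, which carries the cyano group.

The fork lies in which end meets which. In the two para paths, the new bonds are C4-C7 and C6-C1, and the product is `C[C@H:1]1[CH2:6][C:5](Cl)=[CH:8][CH2:4][C@@H:7]1C#N`. In the two meta paths, the new bonds are C4-C1 and C6-C7, and the products are drawn as `C[C@@H]1CC=C(Cl)C[C@H]1C#N` for exo and `C[C@H]1CC=C(Cl)C[C@@H]1C#N` for endo. These are mirror images, and each meta path gives both enantiomers. Each pairing comes in an endo and an exo version, and every one of the four passes through a ring of six reacting atoms. How far have the new bonds come at each saddle point? How high is each barrier? Does the way the partners are paired show up in the energy of the products?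

A word on the bookkeeping: the charges are IAO charges and the bond orders are of Wiberg's kind, in the IAO basis, at B3LYP-D3(BJ)/def2-SVP. As for the position along the path, the transition state is early in all four paths. On the endo para path, C4-C7 has covered 29% of the way to its product bond order at the transition state of the endo para path, and C6-C1 has covered 42% of the way to its product bond order. In its exo counterpart, C4-C7 has covered 29% of the way to its product bond order at the transition state of the exo para path, and C6-C1 has covered 44% of the way to its product bond order. Turning to the other pairing, C4-C1 has covered 42% of the way to its product bond order at the transition state of the exo meta path, and C6-C7 has covered 31% of the way to its product bond order. For the fourth path, C4-C1 has covered 38% of the way to its product bond order at the transition state of the endo meta path, and C6-C7 has covered 32% of the way to its product bond order.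

What charge do the two alkene carbons carry at these points? The endo para saddle point shows -0.20 e on C7 at the transition state of the endo para path and -0.08 e on C1. The exo meta one shows -0.20 e on C7 at the transition state of the exo meta path and -0.08 e on C1.

Now the energies, with the convention stated once: unless something else is named, an energy here is an electronic energy at ωB97M-V/def2-TZVP on geometries from B3LYP-D3(BJ)/def2-SVP in the gas phase, and a barrier is counted from the separated molecules. The endo para path has a 22.0 kcal/mol barrier in electronic energy above the separated molecules at ωB97M-V/def2-TZVP//B3LYP-D3(BJ)/def2-SVP in the gas phase on the endo para path. Within the para pairing, going from the endo para path to the exo para path lowers the barrier in electronic energy above the separated molecules at ωB97M-V/def2-TZVP//B3LYP-D3(BJ)/def2-SVP in the gas phase by 1.8 kcal/mol, from 22.0 kcal/mol to 20.2 kcal/mol. Within the meta pairing, the barrier in electronic energy above the separated molecules at ωB97M-V/def2-TZVP//B3LYP-D3(BJ)/def2-SVP in the gas phase on the exo meta path, 21.0 kcal/mol, is lower than that on the endo meta path, 23.1 kcal/mol. Over the whole set, the highest barrier in electronic energy above the separated molecules at ωB97M-V/def2-TZVP//B3LYP-D3(BJ)/def2-SVP in the gas phase in the series is 23.1 kcal/mol, on the endo meta path. The four values span a range of 2.9 kcal/mol between the lowest and the highest value of the barrier in electronic energy above the separated molecules at ωB97M-V/def2-TZVP//B3LYP-D3(BJ)/def2-SVP in the gas phase in the series.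

The products are the next thing to check, and the computed values run as follows, in rising order of the reaction energy in electronic energy between the separate, relaxed molecules of the two sides at ωB97M-V/def2-TZVP//B3LYP-D3(BJ)/def2-SVP in the gas phase: the endo para path, -46.8 kcal/mol, and the exo para path, -46.8 kcal/mol, and the endo meta path, -46.4 kcal/mol, and the exo meta path, -46.4 kcal/mol, about the same.

That leaves the two exo paths to be set side by side. By the calculation, the barrier in electronic energy above the separated molecules at ωB97M-V/def2-TZVP//B3LYP-D3(BJ)/def2-SVP in the gas phase of the exo para path and that of the exo meta path lie 0.8 kcal/mol apart, which counts as about the same. The geometry's own level can be read next to it: the exo para path comes to a 13.9 kcal/mol barrier in electronic energy above the separated molecules at B3LYP-D3(BJ)/def2-SVP in the gas phase on the exo para path. The exo meta path comes to a 15.0 kcal/mol barrier in electronic energy above the separated molecules at B3LYP-D3(BJ)/def2-SVP in the gas phase on the exo meta path. As a verdict on the fork, the exo para path and the exo meta path lie too close to name a winner.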